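The bonds to make and to break, named by their atom labels, stand in the drawn step: `COC(=O)[c:6]1[n:8][n:11][cH:7][n:10][n:2]1.c1ccc([C:1]#[CH:4])nc1>>COC(=O)[C@:6]12[N:8]=[N:11][C@H:7]([N:10]=[N:2]1)[C:1](c1ccccn1)=[CH:4]2`. As drawn, from left to right, this step is a Diels-Alder reaction of an azine with an alkyne.

Two bonds form, C6-C4 and C7-C1, and each joins a ring carbon of the azine to a carbon of the alkyne. No link between two labelled atoms is broken outright; the rest of the drawing asks for changes of bond type. The azine `COC(=O)[c:6]1[n:8][n:11][cH:7][n:10][n:2]1` is a six-membered ring of four nitrogens and two carbons. C6 and C7 stand opposite each other in that ring, C6 between N2 and N8, C7 between N10 and N11, with N2 joined to N10 and N8 joined to N11. A methyl ester group sits on C6 and a hydrogen on C7. The alkyne `[CH:4]#[C:1]c1ccccn1` has a hydrogen on C4, and C1 carries a pyridine ring, attached through the ring carbon next to the pyridine nitrogen. The new C6-C4 bond links the ester-bearing carbon to the hydrogen-bearing alkyne end, and the new C7-C1 bond links the hydrogen-bearing ring carbon to the pyridine-bearing alkyne carbon. The product `COC(=O)[C@:6]12[CH:4]=[C:1](c3ccccn3)[C@H:7]([N:11]=[N:8]1)[N:10]=[N:2]2` is a single bicyclic molecule. C6 and C7 are its two bridgeheads, joined by three bridges of two atoms each: N8-N11, N2-N10 and C4-C1. C6-N2 drops to a single bond, and so do C6-N8, N10-C7 and N11-C7. N2-N10 rises to a double bond, and so does N8-N11. C4-C1, a triple bond in the alkyne, is a double bond in the product.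

The energies are electronic, in the gas phase; the two levels differ in how the energy is computed, not in the structures: the geometries are those of B3LYP-D3(BJ)/def2-SVP; by reaction energy is meant the difference between the separate, relaxed molecules of the two sides. The reaction energy of this step is -45.5 kcal/mol at M06-2X/def2-TZVP, -48.4 kcal/mol at ωB97M-V/def2-TZVP, a shift of -2.9 kcal/mol. For this class (182 counted steps), shifts run from -4.0 kcal/mol to -2.2 kcal/mol in eight cases of ten, with a median of -3.1 kcal/mol; among those counted, this step lies inside that span. With a further step of this class in hand, the estimate of the reaction energy at ωB97M-V/def2-TZVP is the value at M06-2X/def2-TZVP less 3.1 kcal/mol, give or take 0.9 kcal/mol, as far as that span reaches from the median; the margin tells how well the one level can stand in for the other in this class, not how accurate either is. Applied to this step, the rule turns -45.5 kcal/mol into -48.6 kcal/mol (less 3.1 kcal/mol); the value computed at ωB97M-V/def2-TZVP is -48.4 kcal/mol; the two values lie 0.2 kcal/mol apart, inside the margin; taken over unchanged, the value at M06-2X/def2-TZVP would lie 2.9 kcal/mol from the one at ωB97M-V/def2-TZVP.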